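`CC(=O)[CH:2]=[N+:7]=[N-:8].C[C:5]#[C:6]Br`

Two bonds have to be made, C2-C5 and N8-C6, and no bond of either partner is broken outright. The partners are the diazo ketone `CC(=O)[CH:2]=[N+:7]=[N-:8]` and the bromoalkyne `C[C:5]#[C:6]Br`. C2 is the carbon that bears the acetyl group and the diazo unit, and N8 is the terminal nitrogen of that unit. C5 is the alkyne carbon with the methyl group, C6 the one with bromine.

What does the product look like? It is `CC(=O)[C@@H:2]1[N:7]=[N:8][C:6](Br)=[C:5]1C`, a five-membered ring in which C2, N7, N8, C6 and C5 are joined in turn. As drawn, C2-N7 drops to a single bond, and C5-C6 drops to a double bond. The acetyl group stays on C2, bromine on C6 and the methyl group on C5.

At the transition state the reacting atoms form a ring of five atoms, and the carbonyl of the acetyl group is s-trans to the reacting C2-N7 double bond. That leaves these questions. Does the path hold an intermediate? Where on it does the transition state lie? How high is the climb? And how do the two new bonds stand against each other along the way?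

One convention is needed to follow the bonds: by bond order is meant the Wiberg bond order in the IAO basis. As for the number of stages, the path runs in one stage.

Where is the top of the path? In the calculation the transition state lies at 32% of the stretch of the path in which the bonds change. By the same measure, judged by how far the bond changes have come, the transition state is early.

How high is that top? A convention for the energies comes in here: energies are given in electronic energy at B3LYP-D3(BJ)/def2-SVP in the gas phase, unless something else is named, and a barrier is counted from the complex of the two partners. The climb comes out as a barrier of 23.1 kcal/mol in electronic energy above the complex of the two partners at B3LYP-D3(BJ)/def2-SVP in the gas phase. A single-point energy on the same geometry yields a barrier of 25.2 kcal/mol in electronic energy above the complex of the two partners at ωB97M-V/def2-TZVP//B3LYP-D3(BJ)/def2-SVP in the gas phase.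

How do the two new bonds stand beyond the top? The things to look at are the two distances that close the ring and their bond orders, side by side. The computed path shows that at 50% of the stretch of the path in which the bonds change the electronic energy at B3LYP-D3(BJ)/def2-SVP in the gas phase is 17.4 kcal/mol above the complex of the two partners, with C2-C5 at 2.09 Å (bond order 0.53), N8-C6 at 2.04 Å (0.52).

At which place does each bond pass the midpoint of its own change? For the carbon-carbon bond, C2-C5 reaches half of its change at 49% of the stretch of the path in which the bonds change. For the nitrogen-carbon bond, N8-C6 reaches half of its change at 53% of that stretch.

What remains is the product end of the path. There the same two distances can be set against ordinary single bonds of a closed ring, and the energy tells where the ring ends up relative to the starting complex. Close to the end of the path, at 99% of the stretch of the path in which the bonds change the electronic energy at B3LYP-D3(BJ)/def2-SVP in the gas phase is 32.1 kcal/mol below the complex of the two partners, with C2-C5 at 1.55 Å (bond order 0.96), N8-C6 at 1.52 Å (1.03).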